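What a forecaster has in hand before any calculation is the drawing of the step, the bonds that change in it, the level and the medium; every number of the calculation is out of sight. The drawing is this: `c1ccc(-[n:6]2[n:9][n:2][c:3](-c3cccnc3)[n:5]2)cc1>>c1ccc([N-:6][N+:5]#[C:3]c2cccnc2)cc1.[N:9]#[N:2]`. The step drawn here, read from left to right, is a loss of dinitrogen from a 2,5-disubstituted tetrazole to a nitrile imine.

Read atom by atom, the five-membered ring on the left holds C3, N2, N9, N6 and N5. A phenyl group stands on N6 and a pyridyl group on C3, and N5 lies between these two substituted atoms. The ring is cut at two bonds: C3-N2 breaks and N6-N9 breaks. N9 and N2 stay bonded to each other and leave as dinitrogen, `N#N`. The other fragment, `[C:3](#[N+:5][N-:6]c1ccccc1)c1cccnc1`, keeps the chain of C3, N5 and N6, with the pyridyl group at one end and the phenyl group at the other; it is drawn with a triple bond between C3 and N5, a formal positive charge on N5 and a formal negative charge on N6.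

From these structures the forecaster reasoned that the ring would have to give up its delocalization energy before either fragment gained anything. Dinitrogen should be an excellent leaving fragment, but the forecaster judged the nitrile imine a high-energy dipole. The forecaster concluded that the step should be uphill in enthalpy, and it reasoned that the barrier should be high. For the geometry, the forecaster expected both breaking bonds to be stretched well beyond bonding at the transition state. The forecaster argued that the product would resemble two separated fragments, and that the ring would have to open substantially before its stabilization was lost. The forecaster inferred a late transition state from three points: the stretched bonds, a charge separation largely developed and an uphill enthalpy.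

The energies come next. Unless something else is named, an energy here is a free energy (low modes after Grimme, 1 atm) at ωB97M-V/def2-TZVP on geometries from B3LYP-D3(BJ)/def2-SVP in the gas phase, and a barrier is counted from the reactant at its lowest located minimum. The overall step carries a 7.6 kcal/mol reaction energy in free energy (low modes after Grimme, 1 atm) between the separate, relaxed molecules of the two sides at ωB97M-V/def2-TZVP//B3LYP-D3(BJ)/def2-SVP in the gas phase. Going from the gas phase to the SMD (solvation model based on density) continuum model of acetonitrile at B3LYP-D3(BJ)/def2-SVP, in electronic energy, raises the barrier, counted from the reactant at its lowest located minimum, by 2.4 kcal/mol. Going from the gas phase to the SMD (solvation model based on density) continuum model of toluene at B3LYP-D3(BJ)/def2-SVP, in electronic energy, raises the barrier, counted from the reactant at its lowest located minimum, by 1.8 kcal/mol. Across the methods, the barrier in free energy (low modes after Grimme, 1 atm) above the reactant at its lowest located minimum in the gas phase, always with the saddle point and the minima on both sides as optimised at B3LYP-D3(BJ)/def2-SVP, comes to 34.2 kcal/mol at B3LYP-D3(BJ)/def2-SVP, 41.2 kcal/mol at M06-2X/6-311+G(d,p), 40.7 kcal/mol at PBE0-D3(BJ)/def2-TZVP, 42.6 kcal/mol at ωB97X-D/6-311+G(d,p) and 43.5 kcal/mol at ωB97M-V/def2-TZVP. The blind forecast of 40.0 kcal/mol for the barrier in free energy (low modes after Grimme, 1 atm) above the reactant at its lowest located minimum at ωB97M-V/def2-TZVP//B3LYP-D3(BJ)/def2-SVP in the gas phase was 3.5 kcal/mol too low.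

The saddle point behind that barrier has a single imaginary frequency of 409i cm-1, and the path has a single stage. Its geometry is the next question. The carbon-nitrogen ring bond starts with a C3-N2 distance of 1.36 Å at the reactant end of the path and arrives at a C3-N2 distance of 1.79 Å at the transition state. The forecast of 1.92 Å for C3-N2 was 0.13 Å too long, which counts as a hit. On the phenyl side of the ring the optimised structures give an N6-N9 distance of 1.33 Å at the reactant end of the path and then an N6-N9 distance of 2.23 Å at the transition state. The forecast of 2.02 Å for N6-N9 was 0.21 Å too short.

Distances are one measure of the saddle point, and the electrons give another. By bond order is meant the Wiberg bond order in the IAO basis, by charge the IAO charge, at B3LYP-D3(BJ)/def2-SVP. The bond order of C3-N2 at the transition state, 0.52, is larger than that of N6-N9, 0.28. In the two fragments taking shape, the same point has a bond order of 1.83 for C3-N5 at the transition state and a bond order of 2.55 for N9-N2. The motion across the barrier has its own division. Of the stretching of the two breaking bonds in the imaginary mode, C3-N2 makes up 88%. On the atoms, N6 carries a charge of 0.16 e on N6 at the reactant end of the path and a charge of -0.16 e on N6 at the transition state, while N2 carries a charge of -0.21 e on N2 at the reactant end of the path and a charge of -0.04 e on N2 at the transition state.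

How far have the breaking bonds come? Along the path N6-N9 changes before C3-N2. On the scale of bond order, C3-N2 stands at 61% of its change in bond order at the transition state, and N6-N9 stands at 78% of its change in bond order. On average the two breaking bonds stand at 69% of their change in bond order. The blind forecast that the transition state would be late holds: the saddle point is late.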